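`COC(=O)[NH:9][CH2:2][CH3:8]`

Which bonds have to be made and broken, C8-H2 on one side and C2-H2 and C8-C2 on the other, in `COC(=O)[NH:9][CH2:2][CH3:8]>>COC(=O)[NH+:9]=[CH-:2].[CH4:8]`, and what barrier does this step carry? A carbon-hydrogen bond forms, a carbon-carbon bond breaks, a carbon-hydrogen bond breaks and a carbon-nitrogen single bond becomes a double bond: this pattern the step shares with the other members of its class, steps that start from one molecule, all from two public data sets, all recomputed alike. Of a structure only the changing bonds, and which of them have an atom in common, decide on membership; 10 non-hydrogen atoms is the largest member's size. The reactant is a carbamate, `COC(=O)[NH:9][CH2:2][CH3:8]`. N9 carries one hydrogen, the carbonyl carbon of the methoxycarbonyl group and an ethyl group. In that ethyl group C2 is the methylene carbon, bonded to N9, to C8, to H2 and to one further hydrogen, and C8 is the methyl carbon with three hydrogens of its own. The step starts from one molecule and ends with two. H2 passes from C2 to C8: C2-H2 breaks and C8-H2 forms. C8-C2 breaks in the same step, which takes the methyl carbon off the chain. With four hydrogens on it, C8 leaves as methane, `C`. The other product is `COC(=O)[NH+:9]=[CH-:2]`. New in it is the double bond between C2 and N9: C2-N9 rises to a double bond, drawn with a formal positive charge on N9 and a formal negative charge on C2, which now bears a single hydrogen. At the saddle point three of the four named atoms form a ring, and the fourth lies outside it. Geometries from B3LYP-D3(BJ)/def2-SVP; on them electronic energies in the gas phase, barriers from the minimum at the reactant end of the path. From B3LYP-D3(BJ)/def2-SVP to ωB97M-V/def2-TZVP this step's barrier goes from 82.4 kcal/mol to 85.8 kcal/mol: by +3.4 kcal/mol. Of its class 94 steps are computed alike: for them that move has a median of +5.3 kcal/mol, and eight of ten lie between +0.8 kcal/mol and +9.3 kcal/mol: this step lies inside that span. Take the barrier at B3LYP-D3(BJ)/def2-SVP of a next step computed alike and add the median of its class; the barrier at ωB97M-V/def2-TZVP should lie within 4.5 kcal/mol of that: in the class itself that held for eight of ten or more of the steps. Left as it stands, this step's 82.4 kcal/mol at B3LYP-D3(BJ)/def2-SVP lies 3.4 kcal/mol from its barrier at ωB97M-V/def2-TZVP; the sum with the median, 87.7 kcal/mol, is 1.9 kcal/mol off, within the allowance. This step is one of the 94 steps counted.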